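Step for the file: `O=c1o[cH:3][cH:6][cH:2][cH:1]1.COC[CH:7]=[CH2:8]>>COC[C@H:7]1[C@H:3]2OC(=O)[C@H:1]([CH:2]=[CH:6]2)[CH2:8]1`.

The step drawn here, read from left to right, is a Diels-Alder reaction of a 2-pyrone with an alkene.

Bonds to make: C1-C8 and C3-C7, each joining the two molecules. Bonds to break: none outright, since every pair of atoms bonded on the left is still bonded on the right, though some pairs change bond order. The left side has two molecules. One is the pyrone, a six-membered ring of five carbons and one oxygen, with a carbonyl group as one of the ring carbons. The other is allyl methyl ether, its double bond between C7 and C8. At the reacting atoms: C3 is the ring carbon bonded to the ring oxygen, and C1 is the ring carbon bonded to the carbonyl carbon. C7 carries the methoxymethyl group, and C8 is the unsubstituted methylene end. With the pyrone drawn with double bonds at C1-C2 and C6-C3, each of these drops to a single bond, C8-C7 drops to a single bond too, and C2-C6 rises to a double bond. The right side is one molecule, a bridged bicyclic lactone. Its bridgeheads C1 and C3 are linked by three two-atom bridges: C2 and C6, C8 and C7, and the lactone's carbonyl carbon and oxygen. The drawing gives a defined configuration at C1, C3 and C7.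

Both reaction energies are differences between the separate, relaxed molecules of the two sides, product side less reactant side; energies, geometries and harmonic frequencies alike come from B3LYP-D3(BJ)/def2-SVP, gas phase; in this class two molecules become one.

This step's reaction energy is -28.9 kcal/mol in electronic energy and -23.9 kcal/mol with zero-point energy: a correction of +5.0 kcal/mol.

Joining two molecules into one turns part of their free motion into vibrations; each vibration holds zero-point energy even at absolute zero, and the product side carries more of that energy.

Over 22,029 computed steps of every class in which two molecules become one (up to 28 non-hydrogen atoms), the median of the corrections is +4.5 kcal/mol and four in five fall between +3.4 kcal/mol and +5.6 kcal/mol; where no class is known, add 4.5 kcal/mol to the electronic reaction energy and keep a margin of 1.1 kcal/mol. That margin comes from the classes counted, most of them cycloadditions, and holds less often outside them.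

+4.5 kcal/mol is the median correction of 317 counted steps of this one class; four in five of them lie from +4.1 kcal/mol to +4.9 kcal/mol; this step lies over that range.

The reaction energy with zero-point energy of a further step of this class is estimated by its electronic reaction energy plus 4.5 kcal/mol, the margin being 0.4 kcal/mol, as far as that range reaches from the median; neither margin says how accurate a reaction energy is at this level: each measures the spread of the correction.

For this step the coarser estimate is -24.4 kcal/mol, the computed value -23.9 kcal/mol: 0.5 kcal/mol away, inside the coarser rule's margin of 1.1 kcal/mol.

By the class's median, -28.9 kcal/mol plus 4.5 kcal/mol, the estimate for this step is -24.4 kcal/mol: a gap of 0.5 kcal/mol to the computed -23.9 kcal/mol, outside the class's margin of 0.4 kcal/mol; on this step neither rule is the closer.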